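`CNC(=O)[C@@H:2]([CH3:3])[O:9][C:5](C)=[O:6]`

A: C2 carries the amide carbonyl, the methyl carbon C3 and the ester oxygen O9. O9 leads to the ester carbon C5, which bears the carbonyl oxygen O6. As drawn, the reaction is `CNC(=O)[C@@H:2]([CH3:3])[O:9][C:5](C)=[O:6]>>CNC(=O)[CH:2]=[CH2:3].C[C:5](=[O:9])[OH:6]`.

B: Which bonds must change?

A: H3 moves from C3 to O6, so H3-C3 breaks and H3-O6 forms. C2-O9 breaks as well, C3-C2 and C5-O9 rise to double bonds, and C5-O6 drops to a single bond. The reacting atoms form a ring of six atoms at the transition state.

As drawn, from left to right, this step is an ester pyrolysis (syn elimination of an acid from a carboxylic or carbonic ester).

B: What do bond orders and charges mean here?

A: The charges are IAO charges and the bond orders are of Wiberg's kind, in the IAO basis.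

B: And what would one expect from the structures alone?

A: The forecaster assumed an intramolecular path through a single cyclic arrangement. That path should run in one stage through one transition state, with no intermediate. The forecaster reasoned that the barrier would have to pay for breaking a strong carbon-oxygen bond and an unactivated methyl carbon-hydrogen bond. The amide carbonyl on C2 should disfavour the positive charge developing there as C2-O9 stretches. Conjugation of the forming alkene with the amide should give some of that back. The forecaster concluded with one figure for the barrier.

B: And the timing?

A: The forecaster expected C2-O9 to lengthen first, and the transfer of H3 should lag behind. The forecaster pictured C2-O9 and H3-C3 partly broken and H3-O6 partly formed at the saddle point. The forecaster concluded that the transition state would be central.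

B: Then to the path. On what footing are the energies given?

A: Barriers are counted from the minimum at the reactant end of the path; unless something else is named they are given in electronic energy, in the gas phase, at B3LYP-D3(BJ)/def2-SVP. Watch C2-O9 and H3-C3 along the way: 49% into the stretch of the path in which the bonds change, the electronic energy at B3LYP-D3(BJ)/def2-SVP in the gas phase stands at 43.0 kcal/mol above the minimum at the reactant end of the path; H3-O6 is 1.52 Å long (bond order 0.18), H3-C3 is 1.16 Å long (0.68), C2-O9 is 2.06 Å long (0.45).

B: How high is the top of the path?

A: The calculation gives a barrier in electronic energy above the minimum at the reactant end of the path at ωB97M-V/def2-TZVP//B3LYP-D3(BJ)/def2-SVP in the gas phase that comes to 50.6 kcal/mol. The path itself carries a barrier in electronic energy above the minimum at the reactant end of the path at B3LYP-D3(BJ)/def2-SVP in the gas phase that comes to 44.9 kcal/mol. The blind forecast of 46.0 kcal/mol for the barrier in electronic energy above the minimum at the reactant end of the path at B3LYP-D3(BJ)/def2-SVP in the gas phase came out 1.1 kcal/mol too high, which counts as a hit.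

B: Where does the transition state lie?

A: The transition state comes at 57% of the stretch of the path in which the bonds change. The blind forecast that the transition state would be central holds: judged by how far the bond changes have come at the transition state, 52% on average (under 40% early, over 60% late), the transition state is central; the per cent of the stretch says where it lies on the way, which is another measure.

B: Do the bonds change together or one after the other?

A: The blind forecast that the path would run in one stage holds: along the path the bonds change in one stage. Bond by bond, C2-O9 reaches half of its change at 49% of the stretch of the path in which the bonds change; H3-C3 reaches half of its change at 57% of that stretch; H3-O6 reaches half of its change at 59% of that stretch. On the sequence, the blind forecast that C2-O9 would change before H3-C3 along the path has the numbers leaning in its favour: they put C2-O9 ahead, though not by enough on every measure for a firm call.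

B: Where do H3-O6 and C2-O9 stand further down the path?

A: 100% into the stretch of the path in which the bonds change, the electronic energy at B3LYP-D3(BJ)/def2-SVP in the gas phase stands at 23.6 kcal/mol above the minimum at the reactant end of the path; H3-O6 is 0.99 Å long (bond order 0.75), H3-C3 is 1.85 Å long (0.07), C2-O9 is 2.38 Å long (0.04). At 100% of that stretch the path is not yet at its end: the energy there lies 14.9 kcal/mol above the minimum at the product end of the path. The step carries an 8.7 kcal/mol reaction energy in electronic energy between the minima at the two ends of the path at B3LYP-D3(BJ)/def2-SVP in the gas phase.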